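Exam question: what does exchanging the trifluoromethyl group of `O=c1cnc(C(F)(F)F)c[nH]1` for the tert-butyl group of `CC(C)(C)c1c[nH]c(=O)cn1` do to the transfer of two hydrogens between the ring and one water molecule, drawn for the trifluoromethyl member as `FC(F)(F)c1c[nH:5][c:3](=[O:2])cn1.[OH2:7]>>FC(F)(F)c1c[n:5][c:3]([OH:2])cn1.[OH2:7]`?

Two bonds form, H5-O7 and O2-H7, and two break, H5-N5 and O7-H7. H5 passes from the ring nitrogen N5 to the water oxygen O7, H7 passes from O7 to the carbonyl oxygen O2, and C3-O2 drops to a single bond. The exchanged group stands on the ring carbon three ring bonds from C3 and two from N5. That carbon gains and loses no bond in the step, and it sits next to no reacting atom.

Two questions are open. How high is the barrier in each member? And how do the four bonds stand at each transition state?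

For the energies, unless the sentence names something else, read every energy as electronic energy at ωB97M-V/def2-TZVP on geometries from B3LYP-D3(BJ)/ma-def2-SVP (with p functions on hydrogen) in a conductor-like polarizable continuum model of water and every barrier as measured from the separated molecules; the geometries were optimised in that medium too. In the calculation, going from the trifluoromethyl member to the tert-butyl member raises the barrier in electronic energy above the separated molecules at ωB97M-V/def2-TZVP//B3LYP-D3(BJ)/ma-def2-SVP (with p functions on hydrogen) in a conductor-like polarizable continuum model of water by 1.9 kcal/mol, from 10.5 kcal/mol to 12.4 kcal/mol.

Now the transition states. Of the four bonds, H5-N5 is the one on the ring, two ring bonds from the exchanged group. At that ring nitrogen, H5-N5 at the transition state of the trifluoromethyl member, 1.44 Å, is longer than that bond at the transition state of the tert-butyl member, 1.34 Å. Where has H5 arrived on the water side? H5-O7 at the transition state of the tert-butyl member, 1.18 Å, is longer than that bond at the transition state of the trifluoromethyl member, 1.12 Å. Then the second hydrogen, still on the water: O7-H7 at the transition state of the trifluoromethyl member, 1.09 Å, is shorter than that bond at the transition state of the tert-butyl member, 1.17 Å. And how close has H7 come to the carbonyl oxygen? O2-H7 at the transition state of the tert-butyl member, 1.28 Å, is shorter than that bond at the transition state of the trifluoromethyl member, 1.41 Å. Within each member the two forming bonds can be set side by side: H5-O7 at the transition state of the trifluoromethyl member, 1.12 Å, is shorter than O2-H7, 1.41 Å, and H5-O7 at the transition state of the tert-butyl member, 1.18 Å, is shorter than O2-H7, 1.28 Å.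

Distances are one measure and bond orders another. For that second measure, bond orders are Wiberg bond orders in the IAO basis, at B3LYP-D3(BJ)/ma-def2-SVP (with p functions on hydrogen). How far has each bond come? H5-O7 is further along than O2-H7 at the transition state of the trifluoromethyl member, and at the transition state of the trifluoromethyl member, O7-H7 and O2-H7 are about equally far along. Likewise, H5-N5 is further along than O7-H7 at the transition state of the trifluoromethyl member. How evenly do the four bonds change? The synchronicity at the transition state of the tert-butyl member, 0.93, is larger than that at the transition state of the trifluoromethyl member, 0.80. As for their overall progress, the mean share of their change in bond order that the four forming and breaking bonds have made at the transition state of the trifluoromethyl member, 48%, and that at the transition state of the tert-butyl member, 50%, are about the same, and the transition state is central in both members.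

Where does the step end? Each ring ends with O2 carrying the former H7, as in `Oc1cnc(C(F)(F)F)cn1` and `CC(C)(C)c1cnc(O)cn1`. For the two ends of the step, the reaction energy in electronic energy between the separate, relaxed molecules of the two sides at ωB97M-V/def2-TZVP//B3LYP-D3(BJ)/ma-def2-SVP (with p functions on hydrogen) in a conductor-like polarizable continuum model of water for the trifluoromethyl member, 3.7 kcal/mol, and that for the tert-butyl member, 3.8 kcal/mol, are about the same.

A second pair of barriers comes from the geometry calculation itself: the barrier in electronic energy above the separated molecules at B3LYP-D3(BJ)/ma-def2-SVP (with p functions on hydrogen) in a conductor-like polarizable continuum model of water for the trifluoromethyl member, 9.1 kcal/mol, is lower than that for the tert-butyl member, 11.1 kcal/mol.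

Does the O7-H7 distance at the transition state go along with the barrier in this pair?

In this pair the lower barrier in electronic energy above the separated molecules at ωB97M-V/def2-TZVP//B3LYP-D3(BJ)/ma-def2-SVP (with p functions on hydrogen) in a conductor-like polarizable continuum model of water goes with the shorter O7-H7 distance at the transition state.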